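The allyl member: `C=CC[N+:6](=[CH2:7])[O-:9].N#C/[CH:2]=[CH:4]\C#N>>C=CC[N:6]1[CH2:7][C@H:2](C#N)[C@H:4](C#N)[O:9]1`

The cyclopropyl member: `C1CC1[N+:6](=[CH2:7])[O-:9].N#C/[CH:2]=[CH:4]\C#N>>N#C[C@H:2]1[CH2:7][N:6](C2CC2)[O:9][C@H:4]1C#N`

The two reactions shown share their class: either one, taken from left to right as drawn, is a 1,3-dipolar cycloaddition of a nitrone to an alkene.

The one change between the two drawings is the group on N6: an allyl group in the allyl member, a cyclopropyl group in the cyclopropyl member. On the left-hand side of each reaction stand two separate molecules. One is the nitrone, where N6 carries that group, a double bond to the methylene carbon C7 and a single bond to O9, with a formal plus charge on N6 and a formal minus charge on O9. The other is the alkene, with C2 double-bonded to C4 and one cyano group on each of these two carbons. On the right-hand side stands one neutral molecule, holding a ring of five atoms: N6, C7, C2, C4 and O9. Two bonds are new there: C7-C2 forms, and O9-C4 forms. C7-N6 drops to a single bond, C2-C4 drops to a single bond, and the two formal charges are gone. In both members the changed group is bonded to N6 on either side of the arrow: it sits directly on an atom whose bonds change. N6 is itself bonded to C7 and O9, which take up the new bonds; C2 and C4 lie further off.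

Two reaction energies within 1.0 kcal/mol of each other are too close to call; otherwise the more negative one is named as the lower; neither the kind of energy nor the medium changes: each number is an electronic reaction energy in the gas phase; the four numbers rest on the structures optimised at B3LYP-D3(BJ)/def2-SVP; right-hand side less left-hand side, taken between the separate, relaxed molecules of the two sides: that is either member's reaction energy.

Taken at B3LYP/def2-SVP, the reaction energy is -18.2 kcal/mol in the allyl member's case and -17.7 kcal/mol in the cyclopropyl member's: too close to call, the difference being 0.5 kcal/mol.

At B3LYP-D3(BJ)/def2-SVP, -26.6 kcal/mol is computed as the reaction energy of the allyl member, -25.1 kcal/mol as that of the cyclopropyl member; the two differ by 1.5 kcal/mol, with the allyl member the lower.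

The difference, the cyclopropyl member's reaction energy less the allyl member's, is what a formal exchange would cost or give: the cyclopropyl member's reaction forwards together with the allyl member's backwards.

Putting B3LYP-D3(BJ)/def2-SVP in place of B3LYP/def2-SVP shifts the allyl member's reaction energy by -8.4 kcal/mol and the cyclopropyl member's by -7.4 kcal/mol; the difference between the two changes by 1.0 kcal/mol, from +0.5 kcal/mol to +1.5 kcal/mol.

From 654 reactions of this class 542 pairs were formed and counted: signs aside, the median is 7.2 kcal/mol for a reaction energy's shift and 0.6 kcal/mol for a difference's change, and 1.2 kcal/mol bounds the change in eight pairs out of ten; of 382 pairs with a lower member at B3LYP/def2-SVP, that member is still the lower at B3LYP-D3(BJ)/def2-SVP in 344, the other one in 2, and the call is too close in 36; this pair was itself counted for the class.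

For a pair of the class that was not counted, no correction is applied: the difference at B3LYP/def2-SVP is taken over at B3LYP-D3(BJ)/def2-SVP, and eight times out of ten that misses by 1.2 kcal/mol or less; of the 382 ranked pairs the ranking survives in 344; one reaction energy alone shifts by 7.2 kcal/mol in the median, at least double the 0.6 kcal/mol of a difference; agreement between the two settings is counted; the accuracy of either level is a separate matter.

For this pair the rule is off by 1.0 kcal/mol, a miss within the 1.2 kcal/mol that covers eight pairs in ten; and a ranking is possible at B3LYP-D3(BJ)/def2-SVP (the allyl member lower) but not at B3LYP/def2-SVP.

How often such an estimate holds was counted on some computed cases of the class; for further cases it may hold less often.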